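`O=c1o[cH:9][cH:4][cH:3][cH:8]1.c1coc([CH:7]=[CH2:2])c1>>O=C1O[C@@H:9]2[CH:4]=[CH:3][C@H:8]1[C@@H:7](c1ccco1)[CH2:2]2`

`O=c1o[cH:9][cH:4][cH:3][cH:8]1.C1CC1[CH:7]=[CH2:2]>>O=C1O[C@@H:9]2[CH:4]=[CH:3][C@H:8]1[C@@H:7](C1CC1)[CH2:2]2`

The two reactions drawn here belong to one class: read from left to right, each is a Diels-Alder reaction of a 2-pyrone with an alkene.

The 2-furyl member and the cyclopropyl member start from the same pyrone, `O=c1[cH:8][cH:3][cH:4][cH:9]o1`, a six-membered ring that holds one oxygen and a carbonyl group. C8 stands next to the carbonyl carbon, C9 stands next to the ring oxygen, and C3 and C4 link the two. The second molecule in each reaction is an alkene with a methylene end, C2, and a substituted end, C7. Two bonds form in each reaction, C8-C7 and C9-C2, and in the drawing no bond is lost. C7-C2, C8-C3 and C4-C9 each drop to a single bond, and C3-C4 rises to a double bond. The alkene of the 2-furyl member is `[CH2:2]=[CH:7]c1ccco1`, which bears a five-membered ring holding one oxygen, attached through the carbon beside that oxygen. The alkene of the cyclopropyl member is `[CH2:2]=[CH:7]C1CC1`, which bears a three-membered ring of carbons. This one changed group stands directly on C7, a reacting atom that gains a bond. The products are the bridged bicyclic lactones `O=C1O[C@@H:9]2[CH:4]=[CH:3][C@H:8]1[C@@H:7](c1ccco1)[CH2:2]2` for the 2-furyl member and `O=C1O[C@@H:9]2[CH:4]=[CH:3][C@H:8]1[C@@H:7](C1CC1)[CH2:2]2` for the cyclopropyl member. In each, a new carbon ring runs through C8, C3, C4, C9, C2 and C7, and the ester link bridges C8 and C9.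

No structure is optimised anew in the solvent model: the geometries are the gas-phase ones; a gap is called only where it is larger than 1.0 kcal/mol; the numbers compared are electronic energies at B3LYP-D3(BJ)/def2-SVP; a barrier means, for both members, the height above the separated molecules.

In the gas phase one finds a barrier of 14.3 kcal/mol for the 2-furyl member and of 16.4 kcal/mol for the cyclopropyl member: the two lie 2.1 kcal/mol apart, and the 2-furyl member has the lower barrier.

In a conductor-like polarizable continuum model of toluene the calculation gives 14.3 kcal/mol for the 2-furyl member and 16.5 kcal/mol for the cyclopropyl member: the 2-furyl member has the lower barrier, by 2.2 kcal/mol.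

The change from the gas phase to the conductor-like model of toluene moves the 2-furyl member's barrier by 0.0 kcal/mol and the cyclopropyl member's by +0.1 kcal/mol; the gap between the two, counted as the cyclopropyl member's barrier less the 2-furyl member's, changes from +2.1 kcal/mol to +2.2 kcal/mol, by 0.1 kcal/mol.

With 183 pairs of 132 reactions of this class counted, the same change of medium moves a barrier by 0.3 kcal/mol in the median and a pair's gap by 0.3 kcal/mol, sizes without sign; eight of ten gaps move by 0.6 kcal/mol or less; among the 132 pairs with a called gap in the gas phase the order is the same in the conductor-like model of toluene for 124, the other way round for none and too close to call for 8; this pair is one of those counted.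

Turning to a further pair of the class, take the gap in the gas phase as the estimate of the gap in the conductor-like model of toluene, usually to within 0.6 kcal/mol; the barriers themselves move no further in this class: 0.3 kcal/mol in the median against 0.3 kcal/mol; these numbers are on the change of medium alone, not on how true the continuum model is.

This pair's own move of the gap, 0.1 kcal/mol, lies within the 0.6 kcal/mol that covers eight cases of ten; the 2-furyl member has the lower barrier in the gas phase and in the conductor-like model of toluene alike: the order holds.

How often such an estimate holds was counted on some computed cases of the class; for further cases it may hold less often.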